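`O=[C:6]=[CH:1]Br.O=[C:7]=[CH:5]C(F)(F)F`

C1 carries one bromine and one hydrogen; the carbon next to it, C6, carries just a doubly bonded oxygen. C5 carries one hydrogen and a trifluoromethyl group; the carbon next to it, C7, again carries just a doubly bonded oxygen. Note to self: that is all the substitution there is, one group on each molecule, each on the terminal carbon of its chain.

Written out, one molecule is bromoketene, `O=[C:6]=[CH:1]Br`: oxygen double-bonded to C6, C6 double-bonded to C1, the bromine on C1. The other is trifluoromethylketene, `O=[C:7]=[CH:5]C(F)(F)F`, built the same way: oxygen double-bonded to C7, C7 double-bonded to C5, and on C5 a carbon with three fluorines.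

The whole change in one line: `O=[C:6]=[CH:1]Br.O=[C:7]=[CH:5]C(F)(F)F>>O=[C:6]1[C@@H:1](Br)[C:7](=O)[C@H:5]1C(F)(F)F`. The two molecules join end to end: the substituted carbon of each attaches to the carbonyl carbon of the other. C1-C7 forms, C6-C5 forms, C1-C6 drops to a single bond, and C5-C7 drops to a single bond. The carbon-oxygen double bonds on C6 and C7 stay as drawn. Nothing leaves, no hydrogen moves, and every atom of both molecules ends up in the one product.

That product is `O=[C:6]1[C@@H:1](Br)[C:7](=O)[C@H:5]1C(F)(F)F`, a four-membered carbon ring. Going round it: C6, C1, C7, C5, and back to C6. Carbonyl carbons and substituted carbons alternate, with C6 opposite C7 and C1 opposite C5. C1 keeps its bromine and its hydrogen and now lies between the two carbonyl carbons. C5 keeps its hydrogen and its trifluoromethyl group and also lies between the two carbonyl carbons. Both C1 and C5 are drawn as stereocentres.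

For this reaction's class there is a card, counted over 40 reactions that we computed ourselves; as drawn, each is a [2+2] cycloaddition of two ketenes to a cyclobutane-1,3-dione, and each has a path that joins its two ends; all of them pair two ketenes with at most one group each. At ωB97M-V/def2-TZVP//B3LYP-D3(BJ)/def2-SVP in the gas phase, all energies are electronic; a barrier counts from the separated molecules. The card's median barrier is 16.1 kcal/mol, and eight of ten of its barriers lie between 8.6 kcal/mol and 20.6 kcal/mol. As an estimate for a member left out, the median of the others has a mean absolute error of 4.3 kcal/mol; for 25% of the members it lies within two kcal/mol. Left out in its turn, this reaction is given 15.8 kcal/mol. Computed for this reaction itself, the barrier is 17.4 kcal/mol. Among the card's barriers this one lies inside the span that holds eight of ten. The estimate came out 1.6 kcal/mol too low, a miss smaller than the card's mean error of 4.3 kcal/mol. At the saddle point, for C1-C7 eight of ten of the card's reactions have 1.70 Å to 1.91 Å, the card estimates 1.75 Å, and the calculation gives 1.77 Å; for C6-C5 eight of ten of the card's reactions have 2.57 Å to 2.84 Å, the card estimates 2.71 Å, and the calculation gives 2.70 Å. By how far its bonds have changed, this is an early transition state.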